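Which bonds have to be made and broken in `C1CO[B:9]([CH2:1][CH:7]=[CH2:2])O1.c1csc([CH:6]=[O:4])c1>>c1csc([C@H:6]([CH2:2][CH:7]=[CH2:1])[O:4][B:9]2OCCO2)c1`? C2-C6 and B9-O4 are the new bonds, and C1-B9 is lost. In the same step C2-C7 drops to a single bond, C7-C1 rises to a double bond, and O4-C6 drops to a single bond. The three-carbon chain on boron is attached through C1 on the left and joined to C6 through C2, its other end, on the right. The five-membered ring around boron and the sulfur ring on C6 stay as drawn. As drawn, from left to right, this step is an allylboration of an aldehyde. At the saddle point the reacting atoms form a ring of six atoms, in a chair.

That is one saddle point and one set of structures. What number is its barrier, and how does that number move from one kind of energy to the next?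

Start with the bare electronic energy. Unless something else is named, an energy here is an electronic energy at ωB97M-V/def2-TZVP on geometries from B3LYP-D3(BJ)/def2-SVP in the gas phase, and a barrier is counted from the separated molecules. The calculation gives this step a 10.8 kcal/mol barrier in electronic energy above the separated molecules at ωB97M-V/def2-TZVP//B3LYP-D3(BJ)/def2-SVP in the gas phase.

What does zero-point energy do to that figure? With it, the step has a 12.5 kcal/mol barrier in electronic energy with zero-point energy above the separated molecules at ωB97M-V/def2-TZVP//B3LYP-D3(BJ)/def2-SVP in the gas phase.

And enthalpy? Here the step stands at an 11.2 kcal/mol barrier in enthalpy above the separated molecules at ωB97M-V/def2-TZVP//B3LYP-D3(BJ)/def2-SVP in the gas phase. Counted as a shift, going from electronic energy to enthalpy at B3LYP-D3(BJ)/def2-SVP in the gas phase moves the barrier, counted from the separated molecules, by 0.4 kcal/mol, which counts as about the same.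

How does free energy place the same saddle point? The computed value is a 28.7 kcal/mol barrier in free energy (harmonic, 1 atm) above the separated molecules at ωB97M-V/def2-TZVP//B3LYP-D3(BJ)/def2-SVP in the gas phase. Counted as a shift, going from electronic energy to free energy (harmonic, 1 atm) at B3LYP-D3(BJ)/def2-SVP in the gas phase raises the barrier, counted from the separated molecules, by 17.9 kcal/mol.

What becomes of that value when the soft vibrations are handled differently? The treatment of low modes after Grimme gives each vibration an entropy between that of a harmonic oscillator and that of a free rotor, closer to the rotor the softer the vibration, and it leaves zero-point energy and enthalpy harmonic. Handled this way, the saddle point comes out with a 28.1 kcal/mol barrier in free energy (low modes after Grimme, 1 atm) above the separated molecules at ωB97M-V/def2-TZVP//B3LYP-D3(BJ)/def2-SVP in the gas phase.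

What remains is the standard state, which can be changed under either treatment of the vibrations. The harmonic treatment yields a 26.8 kcal/mol barrier in free energy (harmonic, 1 M) above the separated molecules at ωB97M-V/def2-TZVP//B3LYP-D3(BJ)/def2-SVP in the gas phase. The treatment of low modes yields a 26.2 kcal/mol barrier in free energy (low modes after Grimme, 1 M) above the separated molecules at ωB97M-V/def2-TZVP//B3LYP-D3(BJ)/def2-SVP in the gas phase.

Where does the step lead? The path has a -24.3 kcal/mol reaction energy in electronic energy between the minima at the two ends of the path at B3LYP-D3(BJ)/def2-SVP in the gas phase. It also has a -25.4 kcal/mol reaction energy in electronic energy between the minima at the two ends of the path at ωB97M-V/def2-TZVP//B3LYP-D3(BJ)/def2-SVP in the gas phase.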